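`C[C@H]1[C@H](C=O)[C@@H:9]2[CH:6]=[N:3][C@@:8]1(C)[N:1]=[N:7]2>>C[C@H]1[C@H](C=O)[CH:9]=[CH:6][N:3]=[C:8]1C.[N:7]#[N:1]`

`C[C@H]1[C@H](S(C)(=O)=O)[C@@H:9]2[CH:6]=[N:3][C@@:8]1(C)[N:1]=[N:7]2>>C[C@H]1[C@H](S(C)(=O)=O)[CH:9]=[CH:6][N:3]=[C:8]1C.[N:7]#[N:1]`

The two reactions shown share their class: either one, taken from left to right as drawn, is a retro-Diels-Alder loss of dinitrogen from the bridged adduct of an azine and an alkene or allene.

In the formyl member and the methylsulfonyl member alike, the left-hand side is a single bridged molecule with C8 and C9 as its bridgeheads. Three bridges of two atoms each join them: N1 and N7, with N1 on C8 and N7 on C9; N3 and C6, with N3 on C8 and C6 on C9; and two ring carbons. The ring carbon bonded to C8 bears a methyl group, and C8 carries a methyl group of its own. The right-hand side of each member holds two molecules: dinitrogen and a six-membered ring containing one nitrogen atom. In both reactions C8-N1 and N7-C9 break. C8-N3 rises to a double bond, C9-C6 rises to a double bond, N1-N7 rises to a triple bond, and C6-N3 drops to a single bond. N1 and N7 are the two atoms of the dinitrogen. The one group that is changed stands on the ring carbon bonded to C9, on the left-hand side and on the right-hand side, so it sits next to an atom whose bonds change: a formyl group attached through its carbon atom in the formyl member, a methylsulfonyl group attached through its sulfur atom in the methylsulfonyl member.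

Reactants and products keep the structures optimised at B3LYP-D3(BJ)/def2-SVP, at whichever level their energy is computed; reaction energies are ranked with their signs, the more negative being the lower, and not ranked at 1.0 kcal/mol or less apart; either member's reaction energy is a difference between the separate, relaxed molecules of the two sides: right-hand side less left-hand side; neither the kind of energy nor the medium changes: each number is an electronic reaction energy in the gas phase.

Taken at B3LYP/def2-SVP, the reaction energy is -38.5 kcal/mol in the formyl member's case and -40.1 kcal/mol in the methylsulfonyl member's; the two differ by 1.6 kcal/mol, with the methylsulfonyl member the lower.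

The formyl member's reaction energy at B3LYP-D3(BJ)/def2-SVP amounts to -33.2 kcal/mol, the methylsulfonyl member's to -35.0 kcal/mol, so that the methylsulfonyl member lies 1.8 kcal/mol lower.

Subtracting the formyl member's reaction energy from the methylsulfonyl member's gives the energy of a formal exchange: the methylsulfonyl member's reaction forwards, the formyl member's backwards.

The formyl member's reaction energy shifts by +5.3 kcal/mol between B3LYP/def2-SVP and B3LYP-D3(BJ)/def2-SVP; the methylsulfonyl member's shifts by +5.1 kcal/mol; that takes the difference from -1.6 kcal/mol to -1.8 kcal/mol: a change of 0.2 kcal/mol.

The count for this class covers 416 pairs built from 385 reactions: by size, reaction energies shift by 5.3 kcal/mol in the median and differences change by 0.3 kcal/mol; eight in ten differences change by no more than 0.6 kcal/mol; for the 199 pairs that can be ranked at B3LYP/def2-SVP, the ranking at B3LYP-D3(BJ)/def2-SVP is the same in 170, reversed in none and too close to call in 29; the pairs counted for the class include this pair.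

Looking ahead to the next pair of this class, the difference at B3LYP-D3(BJ)/def2-SVP can be put equal to the one at B3LYP/def2-SVP, a rule that is off by 0.6 kcal/mol or less eight times out of ten; the ranking is kept in 170 of 199 ranked pairs; a difference changes by 0.3 kcal/mol in the median, a reaction energy on its own shifts by 5.3 kcal/mol: at least twice as much; the 0.6 kcal/mol reflects how the differences scatter, not how accurate either level is.

This pair's own difference changes by 0.2 kcal/mol between the two settings, within the rule's 0.6 kcal/mol; the ranking is the same both times: the methylsulfonyl member lies lower at B3LYP/def2-SVP and at B3LYP-D3(BJ)/def2-SVP.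

How often such an estimate holds was counted on some computed cases of the class; for further cases it may hold less often.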